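In the vinyl ether `[CH2:3]=[CH:2]OC(C)C` the double bond joins C2, which carries the isopropoxy oxygen, to the unsubstituted methylene carbon C3. In the peracid `C[C:9](=[O:1])[O:7][OH:10]` the carbonyl carbon C9 bears a methyl group, the carbonyl oxygen O1 and the oxygen O7. O7 is bonded to the terminal oxygen O10, and O10 carries H10. The products are the three-membered cyclic ether `CC(C)O[C@H:2]1[CH2:3][O:10]1` and acetic acid, `C[C:9](=[O:7])[OH:1]`. Read from the drawings, O10 has to be handed over to both alkene carbons. C3-O10 forms and C2-O10 forms, while O10-O7 breaks. The proton changes its oxygen in the same step: O10-H10 breaks and H10-O1 forms. C3-C2 and C9-O1 each drop to a single bond, and C9-O7 rises to a double bond.

The forecaster reasoned that the alkoxy group on C2 pushes electron density into the double bond, above all onto C3. The transferred oxygen should therefore reach C3 at the outset, with positive character on C2 expected to be steadied by the neighbouring oxygen lone pair. The forecaster thought that this polarisation eases the attack, and it reasoned that the barrier should be small for that cause. The forecaster argued that so willing an alkene and a strongly energy-releasing step should place the transition state early. The proton was expected to stay on O10 through the transition state. The forecaster pictured it crossing to O1 only once the oxygen-oxygen bond had given way, so ring closure at C2 should come before the loss of the proton. A descent with a distinct second phase was expected from that sequence, that is, a path in two stages through one transition state.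

Two conventions are needed for following the path: energies are given in electronic energy at B3LYP-D3(BJ)/def2-SVP in the gas phase, unless something else is named, and a barrier is counted from the complex of the two partners, and the bond orders are of Wiberg's kind, in the IAO basis and the charges are IAO charges. The place to look at the reactant end is the position of O10 over the two alkene carbons and the state of the peroxide link: at 1% of the stretch of the path in which the bonds change the electronic energy at B3LYP-D3(BJ)/def2-SVP in the gas phase is 9.3 kcal/mol above the complex of the two partners, with C3-O10 at 2.38 Å (bond order 0.06), C2-O10 at 2.67 Å (0.03), H10-O1 at 1.76 Å (0.10), O10-H10 at 0.99 Å (0.75), O10-O7 at 1.49 Å (0.90). The next question is where the top of the profile lies, and the transition state comes at 29% of the stretch of the path in which the bonds change. On this location, the blind forecast that the transition state would be early holds: judged by how far the bond changes have come, the transition state is early. The climb to that point comes out as a 17.9 kcal/mol barrier in electronic energy above the complex of the two partners at B3LYP-D3(BJ)/def2-SVP in the gas phase. A single-point energy on the same geometries yields a 27.2 kcal/mol barrier in electronic energy above the complex of the two partners at ωB97M-V/def2-TZVP//B3LYP-D3(BJ)/def2-SVP in the gas phase. As for the height, the blind forecast of 12.0 kcal/mol for the barrier in electronic energy above the complex of the two partners at B3LYP-D3(BJ)/def2-SVP in the gas phase lies 5.9 kcal/mol under the calculated value.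

How do the two carbon-oxygen contacts share the path? Along the path C3-O10 changes before C2-O10. The peroxide link and the proton can be asked about in the same way: along the path O10-O7 changes before O10-H10. The two bonds of the proton itself are coupled, as along the path H10-O1 and O10-H10 change together. The blind forecast that C2-O10 would change before O10-H10 along the path stays open: the calculation does not settle it. What remains is to look at the ring and at the proton near the product end, where at 97% of the stretch of the path in which the bonds change the electronic energy at B3LYP-D3(BJ)/def2-SVP in the gas phase is 27.4 kcal/mol below the complex of the two partners, with C3-O10 at 1.39 Å (bond order 0.97), C2-O10 at 1.79 Å (0.64), H10-O1 at 1.00 Å (0.70), O10-H10 at 1.59 Å (0.16), O10-O7 at 2.50 Å (0.01). With regard to the form of the whole profile, the blind forecast that the path would run in two stages does not hold: the path has a single stage.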